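The structures as drawn, `Fc1ccc(/[CH:5]=[CH:2]\[CH2:7][O:1][C:6]#[N:3])cc1>>Fc1ccc([C@@H:5]([N:3]=[C:6]=[O:1])[CH:2]=[CH2:7])cc1`, place a para-fluorophenyl group and a single hydrogen on C5, one end of the C2-C5 double bond. C2 bears one hydrogen and the methylene carbon C7, and the aryl group and C7 are drawn cis across that double bond. C7 carries O1, and O1 carries the cyano group, whose carbon C6 is triple-bonded to N3. The reactant is an open-chain cyanate, with the aryl ring as its one ring. In the reaction, N3 attaches to C5 as the N3-C5 bond forms, and C7 parts from oxygen as the O1-C7 bond breaks. At the transition state, N3, C6, O1, C7, C2 and C5 make up a ring of six atoms. The C2-C5 bond drops to a single bond, C7-C2 rises to a double bond, C6-O1 rises to a double bond, and N3-C6 goes from a triple to a double bond. The product is an isocyanate: C5 is now a stereocentre bearing N3 of the isocyanate group and a vinyl group made of C2 and C7.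

This reaction's class has a card (a summary in numbers, counted over reactions of one class), which rests on 47 reactions of our own computing; each is, as drawn, a [3,3]-sigmatropic rearrangement of an allylic cyanate or thiocyanate to an isocyanate or isothiocyanate; they all start from an allyl cyanate. From one of the card's reactions to the next the (Z) group on the end carbon of the allyl part of the cyanate changes; nothing else that is drawn differs among them. Energies are electronic energies at ωB97M-V/def2-TZVP//B3LYP-D3(BJ)/def2-SVP in the gas phase; a barrier counts from the minimum at the reactant end of the path. Eight of ten barriers of the card lie between 13.8 kcal/mol and 21.0 kcal/mol; the median is 18.9 kcal/mol. On its own members, one left out at a time, the card's estimate errs by 1.7 kcal/mol on the mean and stays within two kcal/mol for 70% of them. Estimated from the other members alone, this reaction's barrier is 19.0 kcal/mol. This reaction's barrier from the calculation itself is 18.1 kcal/mol. The range of eight in ten of the card's barriers has this one inside it. At 0.9 kcal/mol too high, the estimate's miss is smaller than the card's mean error of 1.7 kcal/mol. At the saddle point, eight of ten of the card's reactions show N3-C5 at 2.42 Å to 2.66 Å; estimate 2.52 Å, calculation 2.58 Å; eight of ten of the card's reactions show O1-C7 at 2.02 Å to 2.08 Å; estimate 2.04 Å, calculation 2.05 Å.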